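Bonds to make, read off `COC(=O)[N:2]=[N+:9]=[N-:5].C[Se][CH:6]=[CH2:3]>>COC(=O)[N:2]1[N:9]=[N:5][CH2:3][C@@H:6]1[Se]C`: N2-C6 and N5-C3. N2 is the azide nitrogen that carries the ester group. C6 is the alkene carbon that carries the methylseleno group, and C3 is its methylene end. As drawn, no bond has to break outright. Instead, N2-N9 drops to a single bond and C6-C3 drops to a single bond. The product is a ring of five atoms, N2, N9, N5, C3 and C6, with the ester group on N2 and the methylseleno group on C6. The ester and the methyl on selenium are drawn alike on both sides, so I leave them alone.

The step drawn here, read from left to right, is a 1,3-dipolar cycloaddition of an azide to an alkene.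

Looking at this pair as someone who has to plan around it, I have two questions. How high is the pass between the two separate molecules and the ring? And how much does that number depend on the level used to work it out?

At the saddle point the reacting atoms form a ring of five atoms. That structure and the minima on both sides were optimised at B3LYP-D3(BJ)/def2-SVP, and every other level here is a single point on those optimised structures.

Now for the figures: energies are given in electronic energy at B3LYP-D3(BJ)/def2-SVP in the gas phase, unless something else is named, and a barrier is counted from the separated molecules. The calculation gives a barrier of 13.1 kcal/mol above the separated molecules, in electronic energy at B3LYP-D3(BJ)/def2-SVP in the gas phase. A first single point brings a barrier of 18.9 kcal/mol above the separated molecules, in electronic energy at B3LYP/6-31G(d)//B3LYP-D3(BJ)/def2-SVP in the gas phase. A second one yields a barrier of 17.2 kcal/mol above the separated molecules, in electronic energy at B3LYP-D3(BJ)/def2-TZVP//B3LYP-D3(BJ)/def2-SVP in the gas phase. The third comes to a barrier of 16.9 kcal/mol above the separated molecules, in electronic energy at PBE0-D3(BJ)/def2-TZVP//B3LYP-D3(BJ)/def2-SVP in the gas phase.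

Now the other end of the step, the finished ring set against the two starting molecules. What does each level say about that? The geometry's own level brings a -29.2 kcal/mol reaction energy between the separate, relaxed molecules of the two sides, in electronic energy at B3LYP-D3(BJ)/def2-SVP in the gas phase. Next in line stands a -24.2 kcal/mol reaction energy between the separate, relaxed molecules of the two sides, in electronic energy at B3LYP/6-31G(d)//B3LYP-D3(BJ)/def2-SVP in the gas phase. After that comes a -22.4 kcal/mol reaction energy between the separate, relaxed molecules of the two sides, in electronic energy at B3LYP-D3(BJ)/def2-TZVP//B3LYP-D3(BJ)/def2-SVP in the gas phase. The final entry is a -30.9 kcal/mol reaction energy between the separate, relaxed molecules of the two sides, in electronic energy at PBE0-D3(BJ)/def2-TZVP//B3LYP-D3(BJ)/def2-SVP in the gas phase.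

Back to the pass, then. How far does each single point stand from the geometry's own level? Taking them in the same order as before, set against B3LYP-D3(BJ)/def2-SVP, B3LYP/6-31G(d)//B3LYP-D3(BJ)/def2-SVP raises the barrier, counted from the separated molecules, by 5.8 kcal/mol, both in electronic energy in the gas phase. For the second single point, set against B3LYP-D3(BJ)/def2-SVP, B3LYP-D3(BJ)/def2-TZVP//B3LYP-D3(BJ)/def2-SVP raises the barrier, counted from the separated molecules, by 4.1 kcal/mol, both in electronic energy in the gas phase. And for the third, set against B3LYP-D3(BJ)/def2-SVP, PBE0-D3(BJ)/def2-TZVP//B3LYP-D3(BJ)/def2-SVP raises the barrier, counted from the separated molecules, by 3.8 kcal/mol, both in electronic energy in the gas phase.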